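Exam question: follow the step `COC(=O)C[C:1]#[N+:3][S-:5].CS/[CH:7]=[CH:8]/C>>COC(=O)C[C:1]1=[N:3][S:5][C@@H:7](SC)[C@@H:8]1C` from its reactant end to its product end, naming the bonds that change, the place of the transition state and the height of the barrier.

At the reactant end stand two separate molecules, `COC(=O)C[C:1]#[N+:3][S-:5]` and `CS/[CH:7]=[CH:8]/C`. In the ester, C1 is triply bonded to N3, N3 carries a positive formal charge, and S5, bonded to N3, carries a negative one. A methylene group links C1 to the methyl ester group. In the alkene, C7 and C8 share a double bond; C7 bears the methylthio group and C8 a methyl group. As drawn, from left to right, this step is a 1,3-dipolar cycloaddition of a nitrile sulfide to an alkene.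

C1 and S5 are the two ends of the chain C1, N3, S5, and C8 and C7 are the two atoms of the double bond. Two bonds form, C1-C8 and S5-C7. C8-C7 drops to a single bond. C1-N3 is drawn triple in the ester and double in the ring compound. The nitrogen-sulfur bond is drawn single on both sides. The product `COC(=O)C[C:1]1=[N:3][S:5][C@@H:7](SC)[C@@H:8]1C` holds a five-membered ring. Its members are C1, N3, S5, C7 and C8. In it, C1 has three neighbours: N3, C8 and the methylene carbon. S5 has two, N3 and C7, and neither N3 nor S5 carries a formal charge. C7 still bears the methylthio group and C8 the methyl group.

The pairs to watch along the path are C1 with C8 and S5 with C7. What follows is electronic energy at B3LYP-D3(BJ)/def2-SVP in the gas phase wherever nothing else is named, with each barrier counted from the complex of the two partners. Charges are IAO charges and bond orders are Wiberg bond orders in the IAO basis. 2% into the stretch of the path in which the bonds change, the electronic energy at B3LYP-D3(BJ)/def2-SVP in the gas phase stands at 9.3 kcal/mol above the complex of the two partners; C1-C8 is 2.57 Å long (bond order 0.06), S5-C7 is 3.15 Å long (0.05).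

Where does the transition state lie? The transition state lies at 24% of the stretch of the path in which the bonds change. Judged by how far the bond changes have come, the transition state is early. How high is the barrier there? The calculation finds a barrier in electronic energy above the complex of the two partners at B3LYP-D3(BJ)/def2-SVP in the gas phase that comes to 13.4 kcal/mol. Beside it stands a barrier in electronic energy above the complex of the two partners at ωB97M-V/def2-TZVP//B3LYP-D3(BJ)/def2-SVP in the gas phase that comes to 16.7 kcal/mol.

Back to C1-C8 and S5-C7. 25% into the stretch of the path in which the bonds change, the electronic energy at B3LYP-D3(BJ)/def2-SVP in the gas phase stands at 13.3 kcal/mol above the complex of the two partners; C1-C8 is 2.14 Å long (bond order 0.33), S5-C7 is 3.00 Å long (0.20). The point at 25% of that stretch is not the path's end: its energy stands 46.5 kcal/mol above the minimum at the product end of the path. For the step as a whole, the calculation gives a reaction energy of -33.2 kcal/mol in electronic energy between the minima at the two ends of the path at B3LYP-D3(BJ)/def2-SVP in the gas phase.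

Do C1-C8 and S5-C7 change together or one after the other? Along the path C1-C8 changes before S5-C7. C1-C8 is half changed at 33% of the stretch of the path in which the bonds change, and S5-C7 is half changed at 51% of that stretch. Along the path the bonds change in one stage. With the geometries unchanged, a better level, ωB97M-V/def2-TZVP, gives this step a reaction energy of -43.8 kcal/mol.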